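Question: for the cycloaddition `CC(=O)[N-:5][N+:6](C)=[CH2:2].O=[N+]([O-])[CH:1]=[CH2:7]>>CC(=O)[N:5]1[N:6](C)[CH2:2][C@H:1]([N+](=O)[O-])[CH2:7]1`, what would a reader of the bare structures predict for the barrier, for the lengths of the two new bonds at the saddle point and for the position of that saddle point, and what does the calculation return on each count?

The forecaster thought at once of a three-atom unit adding across a carbon-carbon double bond. That unit runs from the methylene carbon C2 through the cationic nitrogen N6 to the anionic, acetyl-bearing nitrogen N5. The other molecule is an alkene with a nitro group on C1 and an unsubstituted methylene end at C7. As drawn, C2-C1 forms and N5-C7 forms, and the product is a five-membered ring with two adjacent nitrogen atoms.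

The forecaster reasoned that the nitro group would make the alkene hungry for electrons. It reasoned that C7 would be the site open to attack, since negative charge arriving at C1 could be spread onto the nitro oxygens. To the forecaster, N5 with its formal negative charge was the attacking end of the three-atom unit, and the acetyl group was thought to temper it somewhat. From this pairing the forecaster expected the nitrogen-carbon contact to be the tighter one at the saddle point, and it expected the carbon-carbon contact to be clearly the longer one. The forecaster argued that such a charge-supported path onto so willing an alkene should cost little energy above the complex of the two molecules. It judged that both new bonds would still be long against their final values, so the saddle point should lie early on the path.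

Now the calculation. For the names used below, partner A is `[CH2:2]=[N+:6](C)[N-:5]C(C)=O`, which bears C2, N5 and N6, and partner B is `[CH2:7]=[CH:1][N+](=O)[O-]`, which bears C1 and C7. The optimised saddle point has the exo shape and shows a single imaginary frequency of 233i cm-1. The geometry comes next, beginning with the carbon-carbon contact. There the optimised structure has a C2-C1 distance of 2.50 Å at the transition state, against a C2-C1 distance of 1.56 Å at the product end of the path. On this length, the blind forecast of 2.55 Å for C2-C1 at the transition state was 0.05 Å too long, which counts as a hit. The nitrogen-carbon contact is treated in the same manner: the saddle point has an N5-C7 distance of 2.08 Å, and the ring ends with an N5-C7 distance of 1.47 Å at the product end of the path. The blind forecast of 2.08 Å for N5-C7 at the transition state was exactly right, which counts as a hit.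

How far have the bonds come by a count of electrons? A word on definitions is needed here: the bond orders are of Wiberg's kind, in the IAO basis and the charges are IAO charges, at B3LYP-D3(BJ)/def2-SVP. By that count the saddle point carries a bond order of 0.20 for C2-C1 at the transition state and a bond order of 0.38 for N5-C7. Expressed as progress, the two forming bonds have made 26% of their change in bond order on average. The two remaining bonds that change are also touched, with a bond order of 1.52 for C2-N6 and a bond order of 1.51 for C1-C7. Charge has moved between the molecules as well: partner A has given up 0.19 e of charge at the transition state. As to where the saddle point lies on the path, the blind forecast that the transition state would be early holds: the transition state is early.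

What remains is the energy, and its convention must be fixed beforehand: barriers are counted from the complex of the two partners; unless something else is named they are given in electronic energy, in the gas phase, at PBE0-D3(BJ)/def2-TZVP//B3LYP-D3(BJ)/def2-SVP. Between its two end points the step has a reaction energy of -44.5 kcal/mol in electronic energy between the minima at the two ends of the path at PBE0-D3(BJ)/def2-TZVP//B3LYP-D3(BJ)/def2-SVP in the gas phase. A decomposition of the saddle point into its two molecules tells what each pays to reach its shape there. Bending the three-atom unit takes 9.3 kcal/mol of electronic energy to distort partner A into its transition-state shape at B3LYP-D3(BJ)/def2-SVP in the gas phase. The alkene needs 6.5 kcal/mol of electronic energy to distort partner B into its transition-state shape at B3LYP-D3(BJ)/def2-SVP in the gas phase. Against these two costs stands an electronic interaction energy of -17.2 kcal/mol between the two distorted partners at the transition state at B3LYP-D3(BJ)/def2-SVP in the gas phase. The same saddle point also gives a barrier of -1.3 kcal/mol in electronic energy above the separated molecules at B3LYP-D3(BJ)/def2-SVP in the gas phase. From the complex, the climb comes out as a barrier of 2.9 kcal/mol in electronic energy above the complex of the two partners at PBE0-D3(BJ)/def2-TZVP//B3LYP-D3(BJ)/def2-SVP in the gas phase. Regarding that height, the blind forecast of 10.0 kcal/mol for the barrier in electronic energy above the complex of the two partners at PBE0-D3(BJ)/def2-TZVP//B3LYP-D3(BJ)/def2-SVP in the gas phase was 7.1 kcal/mol too high.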